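For the step `C[N:2]=[CH2:5].C[CH:8](C)[CH:10]([OH:3])[NH2:6]>>[O:3]=[CH:10][NH2:6].C[NH:2][CH2:5][CH:8](C)C`, how far and which way does the barrier differ between two kinds of calculation on one set of geometries, does this step go with its class, and what is to be allowed for on a next step of that class?

In `C[N:2]=[CH2:5]`, an imine, a methyl group sits on N2, and C5 is a methylene end joined to N2 by a double bond. In `C[CH:8](C)[CH:10]([OH:3])[NH2:6]`, C10 bears a hydroxyl group made up of O3 and H3, an amino group through N6, one hydrogen, and C8. C8 is the central carbon of an isopropyl group: it bears two methyl groups and one hydrogen. Steps of two public data sets, computed anew, with the same pattern of forming, breaking and order-changing bonds between the same elements make up its class.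

Two molecules react and two molecules result. Two bonds form, and each joins one reactant to the other: C8-C5 links the isopropyl carbon to the methylene end of the imine, and H3-N2 places the hydroxyl hydrogen on the imine nitrogen. Two bonds break, both within the amino alcohol: C10-C8 detaches the isopropyl group from C10, and O3-H3 removes the hydrogen from O3. C10-O3 rises to a double bond. C5-N2 drops to a single bond. C10-N6 is drawn as a single bond on both sides of the reaction. At the saddle point the six atoms C8, C5, N2, H3, O3 and C10 form a ring, and N6 stands outside it, attached to C10. The products are `[NH2:6][CH:10]=[O:3]`, which is formamide, where C10 bears a carbonyl oxygen, the amino group and its hydrogen, and `C[NH:2][CH2:5][CH:8](C)C`, a secondary amine, where N2 bears the former H3 and C5 bears the new bond to C8.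

Barriers from the separated molecules, in electronic energy, in the gas phase, on geometries optimised at B3LYP-D3(BJ)/def2-SVP. At M06-2X/def2-TZVP this step's barrier is 64.2 kcal/mol, at ωB97M-V/def2-TZVP 64.7 kcal/mol: a move by +0.5 kcal/mol. Of its class 130 steps are computed alike: for them that move has a median of +0.6 kcal/mol, and eight of ten lie between -0.6 kcal/mol and +1.4 kcal/mol: this step lies inside that span. Add the class's median to a barrier at M06-2X/def2-TZVP: in eight of ten or more of these steps the sum lay within 1.2 kcal/mol of the barrier at ωB97M-V/def2-TZVP; on a next step of the class allow for as much. For this step too the sum came within the allowance: 64.8 kcal/mol, 0.1 kcal/mol from its barrier at ωB97M-V/def2-TZVP; without the median added the miss is 0.5 kcal/mol; this step is itself among the 130 steps counted.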